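I start with what is drawn. One partner is `Br[C:5]#[N+:8][O-:6]`. It is a chain: a bromine on C5, then N8, then O6. N8 carries the formal positive charge and O6 the formal negative one. C5 has the bromine as its only substituent.

The other partner is `O=C1C=C(Br)C(=O)[CH:7]=[CH:9]1`. It is a six-membered ring with two carbonyl groups opposite each other and two ring double bonds between them. One of these double bonds carries a bromine. The other one is C9-C7, and each of its carbons bears a hydrogen. C7 sits next to the carbonyl carbon that also neighbours the brominated ring carbon. C9 sits next to the other carbonyl carbon.

Now the product, `O=C1C=C(Br)C(=O)[C@H:7]2[O:6][N:8]=[C:5](Br)[C@@H:9]12`. I read the changes off it. C5-C9 forms. O6-C7 forms. C5-N8 drops to a double bond. C9-C7 drops to a single bond. The brominated double bond of the six-membered ring is drawn as it was. The ring newly closed in the product holds C5, N8, O6, C7 and C9, and it shares C7 and C9 with the six-membered ring. At the transition state the reacting atoms form a ring of five atoms.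

My questions. How high is the climb? Where on the path does the transition state lie? Do the bonds change in one go or in separate stages? And what do the two new bonds look like at chosen points along the way?

I need conventions to talk about any of this. For the bonds, charges are IAO charges and bond orders are Wiberg bond orders in the IAO basis. For the energies, barriers are counted from the complex of the two partners; unless something else is named they are given in electronic energy, in the gas phase, at B3LYP-D3(BJ)/def2-SVP.

I take the shape of the path as the opening matter: along the path the bonds change in one stage. Next the position of the top: the transition state lies at 34% of the stretch of the path in which the bonds change. The calculation adds a verdict on that position: judged by how far the bond changes have come, the transition state is early.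

Then the height. The path's own top corresponds to a barrier in electronic energy above the complex of the two partners at B3LYP-D3(BJ)/def2-SVP in the gas phase that comes to 10.4 kcal/mol. A single-point energy on the same geometries yields a barrier in electronic energy above the complex of the two partners at ωB97M-V/def2-TZVP//B3LYP-D3(BJ)/def2-SVP in the gas phase that comes to 13.3 kcal/mol.

Now I walk past the top and look at the two contacts, carbon to carbon and oxygen to carbon. I pick a point in the middle of the stretch and check both distances and both bond orders there. In the computed path, 48% into the stretch of the path in which the bonds change, the electronic energy at B3LYP-D3(BJ)/def2-SVP in the gas phase stands at 8.2 kcal/mol above the complex of the two partners; C5-C9 is 2.03 Å long (bond order 0.48), O6-C7 is 2.18 Å long (0.35).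

What is left to look at? The product end. There I want to know how the two new bonds stand in length and bond order, and where the energy has arrived relative to the complex. At that end of the computed path, 99% into that stretch the energy stands at -25.9 kcal/mol; C5-C9 is 1.56 Å long (bond order 0.93), O6-C7 is 1.61 Å long (0.82).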